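Notes for later on this one. What the forecaster could see: the two structures, the bonds that change, the level, the medium and what was asked. What it could not see: any number from the calculation.

On the left stands `C[Si](C)(C)Cc1cc[c:5]([N+:8]#[C-:9])cc1`, on the right `C[Si](C)(C)Cc1cc[c:5]([C:9]#[N:8])cc1`. C5 is a ring carbon. In the reactant it is bonded to N8, which carries the formal plus charge and is triple-bonded to C9, which carries the formal minus charge. In the product C5 is bonded to C9, and C9 is triple-bonded to N8. Para to C5 the ring carries a trimethylsilylmethyl group, and that group is the same on both sides. So C5-C9 forms and C5-N8 breaks.

As drawn, from left to right, this step is a rearrangement of an isocyanide to a nitrile.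

The forecaster pictured C5 bridging N8 and C9 at the transition state with N8 and C9 still strongly bonded to each other. The forecaster reasoned that C5 would have to give up part of its bond to N8 on its way to C9. The forecaster thought this bridged arrangement would be what the barrier pays for. The forecaster reasoned that the trimethylsilylmethyl group should enrich the ring slightly and lower the barrier a little. The forecaster thought that effect would be small for a group so distant from the reacting atoms. The forecaster reasoned from these points to one figure for the barrier.

For the shape of the saddle point, the forecaster expected the nitrile to be much more stable than the isocyanide. It expected the breaking bond C5-N8 to be moderately stretched at the transition state. It expected the forming bond C5-C9 to be still much longer than its final length. The forecaster guessed one length for each bond. The forecaster judged the two stretches comparable and the bridge nearly symmetric. The forecaster concluded that the transition state would be central.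

Now the calculation. Unless something else is named, an energy here is an electronic energy at ωB97M-V/def2-TZVP on geometries from B3LYP-D3(BJ)/def2-SVP in the gas phase, and a barrier is counted from the reactant at its lowest located minimum. Between the isocyanide and the nitrile stands a -20.2 kcal/mol reaction energy in electronic energy between the separate, relaxed molecules of the two sides at ωB97M-V/def2-TZVP//B3LYP-D3(BJ)/def2-SVP in the gas phase. The saddle point between them has a single imaginary frequency of 393i cm-1. Along the path the bonds change in one stage.

Next, the height of the climb. On the geometries optimised at B3LYP-D3(BJ)/def2-SVP, the saddle point's and those of the minima on both sides, the barrier in electronic energy above the reactant at its lowest located minimum in the gas phase comes to 41.8 kcal/mol at B3LYP-D3(BJ)/def2-SVP, 38.4 kcal/mol at B3LYP/6-31G(d), 38.6 kcal/mol at B3LYP-D3(BJ)/6-31G(d), 37.6 kcal/mol at PBE0-D3(BJ)/def2-TZVP and 36.9 kcal/mol at ωB97M-V/def2-TZVP. The blind forecast of 37.0 kcal/mol for the barrier in electronic energy above the reactant at its lowest located minimum at ωB97M-V/def2-TZVP//B3LYP-D3(BJ)/def2-SVP in the gas phase lies 0.1 kcal/mol over the calculated value and counts as a hit.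

Two solvent checks come next, one polar medium and one apolar. Going from the gas phase to the SMD (solvation model based on density) continuum model of acetonitrile at B3LYP-D3(BJ)/def2-SVP, in electronic energy, moves the barrier, counted from the reactant at its lowest located minimum, by 0.7 kcal/mol, which counts as about the same. Going from the gas phase to the SMD (solvation model based on density) continuum model of toluene at B3LYP-D3(BJ)/def2-SVP, in electronic energy, moves the barrier, counted from the reactant at its lowest located minimum, by 0.4 kcal/mol, which counts as about the same.

Now the geometry, starting with the bond that has to go. Its starting value is C5-N8 at 1.38 Å at the reactant end of the path. The saddle point shows C5-N8 at 1.80 Å at the transition state. The forecast of 1.85 Å for C5-N8 is 0.05 Å longer than the calculated value and counts as a hit.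

For the bond that forms, the reference value is C5-C9 at 1.43 Å at the product end of the path. The saddle point shows C5-C9 at 1.63 Å at the transition state. The forecast of 1.95 Å for C5-C9 is 0.32 Å longer than the calculated value.

Next, the motion through the saddle point. Of the stretching of the two forming and breaking bonds in the imaginary mode, C5-C9 makes up 15%, and of the stretching of the two forming and breaking bonds in the imaginary mode, C5-N8 makes up 85%.

Then the electrons on the three reacting atoms, and how far the bonds have come. The bond orders are of Wiberg's kind, in the IAO basis and the charges are IAO charges, at B3LYP-D3(BJ)/def2-SVP. C5 carries 0.07 e on C5 at the reactant end of the path and 0.08 e on C5 at the transition state. N8 carries -0.10 e on N8 at the reactant end of the path and -0.17 e on N8 at the transition state. C9 carries -0.09 e on C9 at the reactant end of the path and -0.07 e on C9 at the transition state.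

The saddle point has a C5-C9 bond order of 0.71 and a C5-N8 bond order of 0.43. C5-C9 has made 64% of its change in bond order, and C5-N8 has made 61% of its change in bond order. On average the two forming and breaking bonds stand at 62% of their change in bond order, with a synchronicity of 0.98 at the transition state. The blind forecast that the transition state would be central does not hold: the transition state is late.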